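`CCCc1ccc(/[N:4]=[CH:2]/[C:8](C)=[N+:7]=[N-:1])cc1`

An aromatic ring with a propyl group para to the nitrogen sits on N4, and a methyl group sits on C8, in the reaction `CCCc1ccc(/[N:4]=[CH:2]/[C:8](C)=[N+:7]=[N-:1])cc1>>CCCc1ccc(-[n:4]2[cH:2][c:8](C)[n:7][n:1]2)cc1`. C2 carries one hydrogen, is double-bonded to N4 and is single-bonded to C8. C8 is also double-bonded to N7, which bears a formal positive charge, and N7 is double-bonded to N1, which bears a formal negative charge. The two formal charges cancel.

As drawn, from left to right, this step is a ring closure of an alpha-diazoimine to a 1,2,3-triazole.

The product has the same atoms as the reactant: none leaves and none arrives. It holds a five-membered ring of three nitrogens and two carbons, and it shows no formal charges. Reading along the open chain of the reactant gives N4, C2, C8, N7 and N1 in that order, and the two ends of this chain are the atoms that meet. N4-N1 forms and closes the ring. N4-C2 and C8-N7 each drop to a single bond, and C2-C8 rises to a double bond. The methyl group remains on C8, the aromatic ring remains on N4, and N7 and N1 remain bonded to each other.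

Two conventions apply from here on. By bond order is meant the Wiberg bond order in the IAO basis, by charge the IAO charge. Barriers are counted from the minimum at the reactant end of the path; unless something else is named they are given in electronic energy, in the gas phase, at B3LYP-D3(BJ)/def2-SVP. Along the path the bonds change in one stage.

The atoms to look at on the path are N4 and N1. At 25% of the stretch of the path in which the bonds change the electronic energy at B3LYP-D3(BJ)/def2-SVP in the gas phase is 6.6 kcal/mol above the minimum at the reactant end of the path, with N4-N1 at 2.35 Å (bond order 0.27).

Where does the transition state lie? The transition state lies at 28% of the stretch of the path in which the bonds change. Judged by how far the bond changes have come, the transition state is early.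

How high is the barrier? The calculation gives a barrier in electronic energy above the minimum at the reactant end of the path at B3LYP-D3(BJ)/def2-SVP in the gas phase that comes to 6.6 kcal/mol. Beside that value stands a barrier in electronic energy above the minimum at the reactant end of the path at ωB97M-V/def2-TZVP//B3LYP-D3(BJ)/def2-SVP in the gas phase that comes to 8.8 kcal/mol.

Where on the path is the new bond between N4 and N1 half changed? N4-N1 is half changed at 62% of the stretch of the path in which the bonds change.

The pair N4 and N1 is again the one to watch. At 73% of the stretch of the path in which the bonds change the electronic energy at B3LYP-D3(BJ)/def2-SVP in the gas phase is 0.3 kcal/mol above the minimum at the reactant end of the path, with N4-N1 at 1.76 Å (bond order 0.79).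

At 73% of that stretch the path is not yet at its end: the energy there lies 21.7 kcal/mol above the minimum at the product end of the path. The calculation assigns the step a reaction energy in electronic energy between the minima at the two ends of the path at B3LYP-D3(BJ)/def2-SVP in the gas phase that comes to -21.4 kcal/mol.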